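Which bonds form and which break at sulfur and silicon in `Brc1ccc(C[S@@H+:4][SiH2-:2])cc1>>Brc1ccc(C[S:4][SiH3:2])cc1`? In the reactant, `Brc1ccc(C[S@@H+:4][SiH2-:2])cc1`, S4 bears H4, Si2 and the methylene carbon of a para-bromobenzyl group, and it carries a formal positive charge. Si2 bears two hydrogens besides its bond to S4, and it carries a formal negative charge. The two formal charges stand on neighbouring atoms and cancel, which leaves the reactant neutral as a whole. As drawn, from left to right, this step is a shift of a hydrogen from sulfur to silicon in the Lewis adduct of a silylene with a single thiol molecule, the second half of the insertion into the S-H bond, computed in the gas phase. The product, `Brc1ccc(C[S:4][SiH3:2])cc1`, is a benzyl silyl sulfide, and neither S4 nor Si2 carries a formal charge in it. The Si2-H4 bond is new on the product side. The S4-H4 bond is gone from it. H4 is the atom common to both bonds. With H4 attached, Si2 carries three hydrogens on the product side, where the reactant has two. S4 has three bonds in the reactant and stands there as a stereocentre, with its configuration drawn in the labelled structure. In the product S4 has two bonds, and the drawing gives it no stereocentre.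

For both reaction energies the reactant side's energy is taken off the product side's: a difference between the reactant and the product, each at its lowest located minimum; the geometries, the harmonic frequencies and the energies all come from one level, B3LYP-D3(BJ)/def2-SVP in the gas phase; the class is one in which one molecule becomes another. This step's reaction energy: -43.9 kcal/mol in electronic energy, -43.1 kcal/mol with zero-point energy; the correction is +0.8 kcal/mol. Zero-point energy is what vibrations hold even at absolute zero, and the correction is its change from the reactant side to the product side; the number of molecules stays the same, so no free motion is traded for vibration: the correction comes from vibrations that have grown stiffer or softer. Across all classes, over 17,607 computed steps in which one molecule becomes another (none larger than 26 non-hydrogen atoms), 0.0 kcal/mol is the median correction, and from -0.9 kcal/mol to +1.9 kcal/mol lie four in five; without a class to go by, the rule by the count of molecules gives the estimate: the electronic reaction energy itself, with a margin of 1.9 kcal/mol. Among 141 counted steps of this class the median correction is +0.8 kcal/mol; +0.7 kcal/mol to +1.0 kcal/mol holds four in five; the step told here stands inside that range. With the class known, add 0.8 kcal/mol to a further step's electronic reaction energy to get the one with zero-point energy, with a margin of 0.2 kcal/mol, that range's farthest reach from its median, which covers at least four in five of the counted steps; a margin here is on the correction alone, not on the reaction energy's own accuracy. Here the rule by the count of molecules leaves -43.9 kcal/mol as it stands, and the calculation gives -43.1 kcal/mol: a gap of 0.8 kcal/mol, inside that rule's margin of 1.9 kcal/mol. The class's rule on this step: -43.9 kcal/mol plus 0.8 kcal/mol gives -43.1 kcal/mol, which is the computed value to the tenth; the nearer estimate is the class's.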